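Notes to self, reading the drawing before anything else. The azide partner is `C=C[N:7]=[N+:2]=[N-:4]`. Its three nitrogens run in a chain, N7, N2, N4. N7 carries a vinyl group, N2 has the formal plus charge, and N4 is the terminal nitrogen, with the formal minus charge and nothing further attached. The other partner is `[CH2:8]=[C:9](C)[N+](=O)[O-]`, a nitroalkene. One end of its double bond, C8, is a plain methylene end with two hydrogens. The other end, C9, carries a methyl group and a nitro group, so every substituent of this alkene sits on one carbon.

With the atoms labelled, the whole change is `C=C[N:7]=[N+:2]=[N-:4].C[C:9]([N+](=O)[O-])=[CH2:8]>>C=C[N:7]1[N:2]=[N:4][C@@:9](C)([N+](=O)[O-])[CH2:8]1`. In the same step, N7-C8 forms, N4-C9 forms, and C8-C9 and N2-N7 each drop to a single bond. So the nitrogen bearing the vinyl group ends up on the methylene carbon, and the terminal nitrogen ends up on the carbon with the methyl and nitro groups.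

The product is `C=CN1C[C@](C)([N+](=O)[O-])N=N1`, a triazoline. That is a five-membered ring of three nitrogens and two carbons.

Going round the ring from the vinyl-bearing nitrogen, the order is N7, N2, N4, C9, C8, and back to N7. The vinyl group stays on N7, with its own double bond intact as drawn. N2 and N4 are joined by the ring's double bond, and the formal charges of the azide are gone. C8 is now a ring methylene between N7 and C9. C9 is a ring carbon with four different neighbours: N4, C8, the methyl group and the nitro group. It is drawn as a single configuration, and both groups stay on it.

As drawn, this reaction is a 1,3-dipolar cycloaddition of an azide to an alkene; a card of that class is counted over 46 such reactions that we have computed ourselves, each with a path that joins its two ends; all of them are computed here along the path that bonds the substituted carbon of the alkene to the terminal nitrogen of the azide, and pair an azide with a 1,1-disubstituted alkene. Energies are electronic energies at ωB97M-V/def2-TZVP//B3LYP-D3(BJ)/def2-SVP in the gas phase; a barrier counts from the separated molecules. On the card the middle eight tenths of the barriers run from 15.7 kcal/mol to 22.0 kcal/mol, around a median of 19.2 kcal/mol. How far such an estimate carries, the members show: left out in turn and given the median of the others, they are missed by 2.5 kcal/mol on the mean; for 33% of them the estimate lies within two kcal/mol. Made without this reaction, the estimate is 19.2 kcal/mol. Calculated, the barrier is 18.0 kcal/mol. This barrier lies inside the span in which eight of ten of the card's barriers lie. The estimate came out 1.2 kcal/mol too high, a miss smaller than the card's mean error of 2.5 kcal/mol. At the saddle point, N7-C8: between 2.02 Å and 2.18 Å in eight of ten of the card's reactions, 2.14 Å by the card's estimate, 2.06 Å in the calculation; N4-C9: between 2.14 Å and 2.28 Å in eight of ten of the card's reactions, 2.18 Å by the card's estimate, 2.23 Å in the calculation. The saddle point is early, judged by how far the bond changes have come.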